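How far apart are the barriers that two kinds of calculation give for the step `N[C:5]1=[C:9](O)C[C:7](=O)[NH:3]1>>[H]/[N:3]=[C:5](\N)[C:9]1(O)C[C:7]1=O`, and what do I allow for on a next step of its kind?

C7-C9 has to be made and N3-C7 has to be broken in this step. By its class are meant the steps of two public data sets, computed anew, that share its pattern of bonds formed, broken and changed in order between the same elements.

Let us take the reactant atom by atom. It is a five-membered ring of N3, C5, C9, C7 and one methylene carbon. N3 carries a hydrogen and is joined to C5 and to C7. C7 carries a doubly bonded oxygen, so N3 and C7 make up the amide link of the ring. C5 and C9 are joined by the ring's carbon-carbon double bond. C5 carries an amino group, and C9 carries a hydroxyl group. The methylene carbon stands between C9 and C7, and none of its bonds is among those that change.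

Four atoms carry the change: N3, C5, C9 and C7. C7 gives up N3 as a ring partner and takes C9 in its place. At the saddle point the reacting atoms form a ring of four atoms. N3-C5 rises to a double bond, and C9-C5 drops to a single bond.

New in the product is a three-membered ring of C7, C9 and the methylene carbon, a cyclopropanone with its carbonyl group at C7. C9 now bears the hydroxyl group and C5, which stands outside the ring. C5 bears the amino group and the doubly bonded N3, which keeps its hydrogen.

Electronic energies in the gas phase, barriers from the minimum at the reactant end of the path; both levels on geometries from B3LYP-D3(BJ)/def2-SVP. Between M06-2X/def2-TZVP and ωB97M-V/def2-TZVP this step's barrier moves by -0.5 kcal/mol: from 64.0 kcal/mol to 63.5 kcal/mol. Its class, 196 steps computed alike, has a median of -1.6 kcal/mol for that change, with eight of ten from -2.2 kcal/mol to 0.0 kcal/mol: this step lies inside that span. Add the class's median to a barrier at M06-2X/def2-TZVP: in eight of ten or more of these steps the sum lay within 1.6 kcal/mol of the barrier at ωB97M-V/def2-TZVP; on a next step of the class allow for as much. For this step too the sum came within the allowance: 62.4 kcal/mol, 1.1 kcal/mol from its barrier at ωB97M-V/def2-TZVP; taken as it is, the barrier at M06-2X/def2-TZVP misses that at ωB97M-V/def2-TZVP by 0.5 kcal/mol; this step is itself among the 196 steps counted.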